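Let us put the whole step on the board first: `C[C:7](C)=[S+:9][O-:6].C[C:5]#[C:2]c1cccc(Cl)c1>>C[C:7]1(C)[S:9][O:6][C:2](c2cccc(Cl)c2)=[C:5]1C`. On the left, C7 carries two methyl groups and is doubly bonded to S9, and S9 bears O6, with a formal plus on sulfur and a formal minus on oxygen. In the alkyne, C5 carries a methyl group, and C2 carries a phenyl ring with a chlorine at the meta position. Two bonds form, C7-C5 and O6-C2. C7-S9 drops to a single bond, and the triple bond of the alkyne becomes a double bond. The product is a five-membered ring with sulfur and oxygen side by side.

The step drawn here, read from left to right, is a 1,3-dipolar cycloaddition of a sulfine (a thiocarbonyl oxide) to an alkyne.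

The forecaster reasoned that the new C7-C5 bond brings three methyl groups close and exacts a price at the transition state. The forecaster reasoned that an alkyne is a stiffer and less polarizable partner than an alkene. The forecaster concluded that both points should push the barrier up. The forecaster reasoned that two strong sigma bonds replace a weak carbon-sulfur pi bond and one alkyne pi bond, and that this should strongly favour the product. It also expected the oxygen-sulfur link in the ring, the quaternary carbon and the lost stabilisation of the dipole to give part of that back.

Before any energy goes on the board, we fix our terms: energies are given in electronic energy at ωB97M-V/def2-TZVP//B3LYP-D3(BJ)/def2-SVP in the gas phase, unless something else is named, and a barrier is counted from the separated molecules. For the climb, the calculation gives a barrier in electronic energy above the separated molecules at ωB97M-V/def2-TZVP//B3LYP-D3(BJ)/def2-SVP in the gas phase that comes to 26.3 kcal/mol. The blind forecast of 22.0 kcal/mol for the barrier in electronic energy above the separated molecules at ωB97M-V/def2-TZVP//B3LYP-D3(BJ)/def2-SVP in the gas phase came out 4.3 kcal/mol too low.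

Now we ask where the count begins. The two partners also form a complex, and from that minimum we find a barrier in electronic energy above the complex of the two partners at ωB97M-V/def2-TZVP//B3LYP-D3(BJ)/def2-SVP in the gas phase that comes to 33.1 kcal/mol. We can put the same question to the method that built the geometries. Counted from the complex of the two partners the barrier in electronic energy at B3LYP-D3(BJ)/def2-SVP in the gas phase is 10.4 kcal/mol higher than counted from the separated molecules. One caution: in a basis of this size each partner borrows the other's basis functions once the two are close, which lowers the complex and the transition state by a few kcal/mol against the separated molecules (basis-set superposition).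

We change only the method. With the saddle point and the minima on both sides kept as optimised at B3LYP-D3(BJ)/def2-SVP, the barrier in electronic energy above the separated molecules in the gas phase comes to 16.4 kcal/mol at B3LYP-D3(BJ)/def2-SVP, 26.3 kcal/mol at B3LYP/6-31G(d), 20.4 kcal/mol at M06-2X/6-31G(d), 27.4 kcal/mol at M06-2X/def2-TZVP and 26.3 kcal/mol at ωB97M-V/def2-TZVP. Next we write the shifts beside them. Going from B3LYP-D3(BJ)/def2-SVP to B3LYP/6-31G(d)//B3LYP-D3(BJ)/def2-SVP, in electronic energy in the gas phase, raises the barrier, counted from the separated molecules, by 9.9 kcal/mol. Then, going from B3LYP-D3(BJ)/def2-SVP to M06-2X/6-31G(d)//B3LYP-D3(BJ)/def2-SVP, in electronic energy in the gas phase, raises the barrier, counted from the separated molecules, by 4.0 kcal/mol. Finally, going from B3LYP-D3(BJ)/def2-SVP to M06-2X/def2-TZVP//B3LYP-D3(BJ)/def2-SVP, in electronic energy in the gas phase, raises the barrier, counted from the separated molecules, by 11.1 kcal/mol.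

That leaves where the step leads. The calculation shows a reaction energy of -45.0 kcal/mol in electronic energy between the separate, relaxed molecules of the two sides at ωB97M-V/def2-TZVP//B3LYP-D3(BJ)/def2-SVP in the gas phase. The blind forecast of -33.0 kcal/mol for the reaction energy in electronic energy between the separate, relaxed molecules of the two sides at ωB97M-V/def2-TZVP//B3LYP-D3(BJ)/def2-SVP in the gas phase came out 12.0 kcal/mol too high. We then note a reaction energy of -38.2 kcal/mol in electronic energy between the minima at the two ends of the path at ωB97M-V/def2-TZVP//B3LYP-D3(BJ)/def2-SVP in the gas phase. We also note a reaction energy of -44.2 kcal/mol in electronic energy between the minima at the two ends of the path at B3LYP-D3(BJ)/def2-SVP in the gas phase.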